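The reactant `[CH2:6]=[CH:9]/[C:1](C)=[CH:2]\[CH:10]=[CH:11]/[CH3:5]` is an open-chain triene, and its labels can be read along the chain. C5 is a methyl carbon at one end, and it carries the migrating hydrogen H5. C5 is bonded to C11, C11 is double-bonded to C10, C10 is bonded to C2, and C2 is double-bonded to C1. C1 bears two groups: a methyl group and a vinyl group made up of C9 and C6. C6 is the methylene end of that vinyl group and bears no substituent. Two carbons can take up H5: C1 and C6. The two rival paths break the same bond, H5-C5. In both, C5-C11 and C10-C2 rise to double bonds, while C11-C10 and C2-C1 drop to single bonds. The one-seven hydrogen shift to ZZ-alkenes forms H5-C6 and gives `[CH2:5]=[CH:11]/[CH:10]=[CH:2]\[C:1](C)=[CH:9]/[CH3:6]`; there C1-C9 also rises to a double bond and C9-C6 drops to a single bond. The one-five hydrogen shift to Z-alkene forms H5-C1 and gives `[CH2:5]=[CH:11]/[CH:10]=[CH:2]\[C@@H:1](C)C=C`; the vinyl group on C1 stays as drawn.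

From these structures the forecaster reasoned that H5 would have to land on a substituted carbon in the one-five shift. It reasoned that the one-five product would give up the conjugation of the triene. The transition state of that shift would already carry part of that loss. The one-seven shift should keep all three double bonds conjugated and should deliver H5 to the unsubstituted carbon C6. The forecaster judged that the inner cis double bonds would allow the twisted course that the one-seven shift would need. The forecaster expected that the one-seven hydrogen shift would have the lower barrier, and it guessed a figure for the gap.

What follows is electronic energy at ωB97M-V/def2-TZVP on geometries from B3LYP-D3(BJ)/def2-SVP in the gas phase wherever nothing else is named, with each barrier counted from the reactant at its lowest located minimum. The blind forecast that the one-seven hydrogen shift to ZZ-alkenes path would have the lower barrier holds: the barrier in electronic energy above the reactant at its lowest located minimum at ωB97M-V/def2-TZVP//B3LYP-D3(BJ)/def2-SVP in the gas phase on the one-seven hydrogen shift to ZZ-alkenes path, 30.2 kcal/mol, is lower than that on the one-five hydrogen shift to Z-alkene path, 44.6 kcal/mol. The blind forecast of 7.0 kcal/mol for the gap by which the one-seven hydrogen shift to ZZ-alkenes path would lie below the other, both barriers taken in electronic energy above the reactant at its lowest located minimum at ωB97M-V/def2-TZVP//B3LYP-D3(BJ)/def2-SVP in the gas phase, came out 7.4 kcal/mol too small.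

Each path now goes to its transition state, where H5 stands between two carbons. The bond orders are of Wiberg's kind, in the IAO basis, at B3LYP-D3(BJ)/def2-SVP. On the one-seven shift H5 stands between C5 and C6. H5-C6 at the transition state of the one-seven hydrogen shift to ZZ-alkenes path, 1.38 Å, and H5-C5, 1.36 Å, are about the same. In terms of bond order, H5-C5 stands at 51% of its change in bond order at the transition state of the one-seven hydrogen shift to ZZ-alkenes path, and H5-C6 stands at 48% of its change in bond order. At the transition state of the one-seven hydrogen shift to ZZ-alkenes path, H5-C5 and H5-C6 are about equally far along. On the one-five shift H5 stands between C5 and C1. H5-C5 at the transition state of the one-five hydrogen shift to Z-alkene path, 1.43 Å, is shorter than H5-C1, 1.47 Å. In terms of bond order, H5-C5 stands at 52% of its change in bond order at the transition state of the one-five hydrogen shift to Z-alkene path, and H5-C1 stands at 47% of its change in bond order. At the transition state of the one-five hydrogen shift to Z-alkene path, H5-C5 and H5-C1 are about equally far along. The transition state is central in both paths.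

The two barriers can now be set side by side. The barrier in electronic energy above the reactant at its lowest located minimum at ωB97M-V/def2-TZVP//B3LYP-D3(BJ)/def2-SVP in the gas phase of the one-five hydrogen shift to Z-alkene path lies 14.4 kcal/mol above that of the one-seven hydrogen shift to ZZ-alkenes path, and the one-seven hydrogen shift to ZZ-alkenes path is favoured over the one-five hydrogen shift to Z-alkene path, of the paths computed. The two products can be compared as well. The reaction energy in electronic energy between the separate, relaxed molecules of the two sides at ωB97M-V/def2-TZVP//B3LYP-D3(BJ)/def2-SVP in the gas phase on the one-seven hydrogen shift to ZZ-alkenes path, 3.4 kcal/mol, is lower than that on the one-five hydrogen shift to Z-alkene path, 7.0 kcal/mol. The level of the geometries gives its own pair of barriers. The barrier in electronic energy above the reactant at its lowest located minimum at B3LYP-D3(BJ)/def2-SVP in the gas phase on the one-seven hydrogen shift to ZZ-alkenes path, 24.3 kcal/mol, is lower than that on the one-five hydrogen shift to Z-alkene path, 42.9 kcal/mol.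

Attention returns to the bond that both paths break. H5-C5 at the transition state of the one-seven hydrogen shift to ZZ-alkenes path, 1.36 Å, is shorter than that bond at the transition state of the one-five hydrogen shift to Z-alkene path, 1.43 Å. The share of its change in bond order that H5-C5 has made at the transition state of the one-seven hydrogen shift to ZZ-alkenes path, 51%, and that at the transition state of the one-five hydrogen shift to Z-alkene path, 52%, are about the same. Does the barrier go along with the H5-C5 distance at the transition state?

In this pair the lower barrier in electronic energy above the reactant at its lowest located minimum at ωB97M-V/def2-TZVP//B3LYP-D3(BJ)/def2-SVP in the gas phase goes with the shorter H5-C5 distance at the transition state.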